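In the step `c1c(-[c:3]2[cH:5]sc(n2)N)c(c2c(n1CC)cc(c(c2)F)N1CCN(CC1)C(OC(C)(C)C)=O)=O.[CH3:2]>>CC(C)(C)OC(=O)N1CCN(CC1)c1c(cc2c(n(cc([C:3]3N=C(N)S[C@@H:5]3[CH3:2])c2=O)CC)c1)F`, how close do C2 and C5 stand at the saddle point, and how high is the barrier? What happens here is an addition of a small carbon radical to a carbon of a five-membered aromatic ring. Which bonds have to change? One bond forms, C5-C2, between the methyl radical and the ring carbon that carries hydrogen, and no bond breaks. In the substrate, C5 is bonded to hydrogen, sulfur and C3. C3 is bonded to the ring nitrogen and to a fused bicyclic ring system with a ring carbonyl group, and an amino group stands on the ring carbon between nitrogen and sulfur. In the product, C5 keeps its hydrogen and gains the methyl group, C3-C5 drops to a single bond, and C3 is drawn as a carbon radical. What do the two bonds look like at the transition state? The computation gives a C5-C2 separation of 2.31 Å in the transition structure and C5-C2 at 1.53 Å at the product end. For the ring bond, three pictures stand side by side: C3-C5 at 1.36 Å at the path's reactant end, C3-C5 at 1.38 Å at the saddle and C3-C5 at 1.51 Å at the path's end. How high is the barrier, then, and where does the step finish? For the energies, the zero is the separated molecules, in gas-phase free energy (1 atm, 298 K, low modes after Grimme). Both geometries and energies were obtained with OrbMol v2, a neural network potential. This step carries a barrier of 16.3 kcal/mol. Beside it stands a -19.0 kcal/mol reaction energy between the separated, relaxed molecules of both sides. One initial conformer lies behind the barrier. The potential approximates ωB97M-V/def2-TZVPD. One shift fitted to DFT on similar steps raised the energy of the separated reactants by four tenths of a kcal/mol.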